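The bonds to be broken in `COC(=O)c1ccc([C@H:8]2[CH:7]=[CH:2][CH2:3][C:9](=O)[O:6]2)cc1>>COC(=O)c1ccc(/[CH:8]=[CH:7]/[CH:2]=[CH2:3])cc1.O=[C:9]=[O:6]` are C3-C9 and C8-O6, and no bond forms between atoms that start apart. As drawn, from left to right, this step is a retro-hetero-Diels-Alder loss of carbon dioxide from a 3,6-dihydro-2-pyranone to a diene. The reactant `COC(=O)c1ccc([C@H:8]2[CH:7]=[CH:2][CH2:3][C:9](=O)[O:6]2)cc1` is a six-membered lactone whose ring runs O6, C9, C3, C2, C7, C8 and closes back on O6. C9 is the carbonyl carbon, with an exocyclic oxygen beside the ring oxygen O6. C3 is a methylene carbon between C9 and the alkene carbon C2. C2 and C7 carry one hydrogen each and share the ring's double bond. C8 is the stereocentre: it bears one hydrogen and a benzene ring with a methyl ester group para to C8. Breaking C3-C9 and C8-O6 takes C9 and O6, with the exocyclic oxygen, out of the ring as carbon dioxide `O=[C:9]=[O:6]`, in which O6-C9 rises to a double bond. The four carbons left behind make the diene `[CH2:3]=[CH:2]/[CH:7]=[CH:8]/c1ccc(C(=O)OC)cc1`: C3-C2 rises to a double bond, C7-C8 rises to a double bond, and C2-C7 drops to a single bond. C3 ends up as a terminal methylene group, and C8 as an alkene carbon carrying its hydrogen and the benzene ring, with that ring trans to C2 across C7-C8. Barriers are heights above the reactant at its lowest located minimum; the structures are the gas-phase ones throughout, and a solvent model is laid on them in single-point calculations; every barrier here is an electronic energy at B3LYP-D3(BJ)/def2-SVP. From the gas phase to a conductor-like polarizable continuum model of acetonitrile this step's barrier goes from 31.4 kcal/mol to 27.2 kcal/mol; the shift with the change of medium is -4.2 kcal/mol. In the class as counted, 493 steps, the shifts centre on a median of -2.4 kcal/mol, with eight of ten inside -4.2 kcal/mol to -0.8 kcal/mol; this step, itself counted, lies at the lower edge of that span. As for a further step of this class, its barrier in the gas phase less 2.4 kcal/mol stands for the one in the conductor-like model of acetonitrile; the margin on that is 1.8 kcal/mol, the span's greatest distance from the median; the margin tells how well the one medium's barrier can stand in for the other's, nothing on the continuum model's accuracy; at 1.8 kcal/mol the margin is over half of the median's 2.4 kcal/mol: the rule says which way the barrier shifts rather than how far. For the step at hand, 31.4 kcal/mol less 2.4 kcal/mol gives 29.0 kcal/mol, beside 27.2 kcal/mol computed in the conductor-like model of acetonitrile; the two lie 1.8 kcal/mol apart, inside the margin; with nothing taken off the gap would be 4.2 kcal/mol. This step's gas-phase barrier is better taken from ωB97M-V/def2-TZVP, which on the same geometries gives 38.7 kcal/mol.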